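The question is how high the barrier of the step `C[NH:9][CH:4](C)[NH:8]C.[H]/[N:7]=[N:1]\[H]>>C/[N:8]=[CH:4]/C.C[NH:9][NH:1][NH2:7]` stands, how long the two bonds at N9 are at the saddle point, and where the transition state lies along the path.

At first sight the forecaster thought of a six-membered group transfer across the nitrogen-nitrogen double bond. Partner A is `C[NH:9][CH:4](C)[NH:8]C`, which bears H8, C4, N8 and N9, and partner B is `[H]/[N:7]=[N:1]\[H]`, which bears N1 and N7. In the drawing C4 bears N8, N9, a methyl group and one hydrogen, and N8 and N9 each bear a methyl group and one hydrogen, H8 being the one on N8. In partner B, N1 and N7 are joined by a double bond and each bear one hydrogen. Two bonds form, N1-N9 and N7-H8, and two break, H8-N8 and N9-C4. C4-N8 rises to a double bond and N1-N7 drops to a single bond. The reacting atoms H8, N8, C4, N9, N1 and N7 form a ring of six atoms. One product is the imine `C/C=N/C`, the other the open chain `CNNN` of three linked nitrogens.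

The forecaster pictured a synchronous cyclic pattern of bond changes. The forecaster reasoned that moving a heavy amino group should cost more than moving hydrogen alone. It also argued that a nitrogen of the double bond would be a poor nucleophile as acceptor. From these two points the forecaster inferred its figure for the barrier. For the geometry it reasoned that a heavy-atom bond forming in such a ring should be only partly advanced at the saddle point. N1-N9 should therefore still be long there, and N9-C4 should be stretched from its normal single-bond length. The forecaster judged the step to be near thermoneutral. From that and the synchronous pattern it inferred that the transition state should be central.

The new bond between N9 and N1 is the matter to settle next. The optimised structure has N1-N9 at 1.78 Å at the transition state, and the finished chain has N1-N9 at 1.42 Å at the product end of the path. The blind forecast of 2.00 Å for N1-N9 at the transition state came out 0.22 Å too long.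

The other bond at N9 is the one that breaks. Along the path it goes from N9-C4 at 1.48 Å at the reactant end of the path to N9-C4 at 2.05 Å at the transition state. The forecast of 1.95 Å for N9-C4 came out 0.10 Å too short, which counts as a hit.

The hydrogen H8 travels between N8 and N7. Its two bonds stand at H8-N8 at 1.20 Å and N7-H8 at 1.41 Å. The saddle point has a single imaginary frequency of 1086i cm-1. Of the stretching of the four forming and breaking bonds in the imaginary mode, N7-H8 makes up 56%. Of the same motion, of the stretching of the four forming and breaking bonds in the imaginary mode, H8-N8 makes up 42%.

What remains is the cost of reaching this geometry. Here barriers are counted from the complex of the two partners; unless something else is named they are given in electronic energy, in the gas phase, at ωB97M-V/def2-TZVP//B3LYP-D3(BJ)/def2-SVP. Both partners pay for the deformation, and the electronic distortion energy of partner A at B3LYP-D3(BJ)/def2-SVP in the gas phase, 55.6 kcal/mol, is larger than that of partner B, 13.4 kcal/mol. The frontier orbitals of the two partners come next. The gap from the HOMO of partner B to the LUMO of partner A at B3LYP-D3(BJ)/def2-SVP, 8.0 eV, is larger than the gap from the HOMO of partner A to the LUMO of partner B at B3LYP-D3(BJ)/def2-SVP, 4.5 eV. The 55.6 kcal/mol of electronic energy to distort partner A, the 13.4 kcal/mol of electronic energy to distort partner B and the electronic interaction energy of -28.0 kcal/mol between them add up to the barrier of 41.0 kcal/mol in electronic energy above the separated molecules at B3LYP-D3(BJ)/def2-SVP in the gas phase. The step as a whole carries a barrier of 61.6 kcal/mol in electronic energy above the complex of the two partners at ωB97M-V/def2-TZVP//B3LYP-D3(BJ)/def2-SVP in the gas phase. The blind forecast of 38.0 kcal/mol for the barrier in electronic energy above the complex of the two partners at ωB97M-V/def2-TZVP//B3LYP-D3(BJ)/def2-SVP in the gas phase came out 23.6 kcal/mol too low.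

Beyond the saddle point lies the other end of the path. The energy balance of the step is an 8.6 kcal/mol reaction energy in electronic energy between the minima at the two ends of the path at ωB97M-V/def2-TZVP//B3LYP-D3(BJ)/def2-SVP in the gas phase. At this level and between these minima, the step is more uphill than the forecaster's guess of near thermoneutral.

The final matter is how far the bonds have come at the saddle point. By bond order is meant the Wiberg bond order in the IAO basis, by charge the IAO charge, at B3LYP-D3(BJ)/def2-SVP. The bond order of N7-H8 at the transition state, 0.37, is smaller than that of N1-N9, 0.63, and the bond order of H8-N8 at the transition state, 0.53, is larger than that of N9-C4, 0.40. The two remaining bonds of the ring carry a C4-N8 bond order of 1.49 at the transition state and an N1-N7 bond order of 1.38. N1-N9 has covered 62% of the way to its product bond order, and N9-C4 has covered 59% of the way to its product bond order. For the moving hydrogen, H8-N8 has covered 44% of the way to its product bond order, and N7-H8 has covered 42% of the way to its product bond order. Along the path the bonds change in one stage, and along the path H8-N8 and N7-H8 change together. The four forming and breaking bonds have made 52% of their change in bond order on average at the transition state, with a synchronicity of 0.89 at the transition state. The blind forecast that the transition state would be central holds: the saddle point is central.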